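A: Look at the ring in `C[N:2]1[C:6](=[O:9])[C:4](=O)[C:8](Cl)=[C:1]1c1ccccc1Cl`. N2 carries a methyl group and sits between C1 and C6. C6 is a carbonyl carbon, double-bonded to O9, and its other neighbour, C4, is a second carbonyl carbon. C8, next to C4, bears a chlorine, and C1 bears an aryl ring with a chlorine of its own.

B: What does the drawn reaction do with that ring?

A: It is written `C[N:2]1[C:6](=[O:9])[C:4](=O)[C:8](Cl)=[C:1]1c1ccccc1Cl>>C/[N:2]=[C:1](\c1ccccc1Cl)[C:8](Cl)=[C:4]=O.[C-:6]#[O+:9]`.

B: How would you name it?

A: As drawn, from left to right, this step is a loss of carbon monoxide from a pyrrole-2,3-dione to an imidoylketene.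

B: Which bonds change, as drawn?

A: N2-C6 breaks and C6-C4 breaks. C6 leaves with O9 as carbon monoxide, and the ring is open. N2-C1 rises to a double bond, C4-C8 rises to a double bond, C6-O9 rises to a triple bond, and C8-C1 drops to a single bond.

B: Two questions, then. How high is the saddle point of this step? And how many different numbers can be called its barrier?

A: Start with the convention: barriers are counted from the reactant at its lowest located minimum; unless something else is named they are given in electronic energy, in the gas phase, at ωB97M-V/def2-TZVP//B3LYP-D3(BJ)/def2-SVP. On that count the calculation finds a barrier in electronic energy above the reactant at its lowest located minimum at ωB97M-V/def2-TZVP//B3LYP-D3(BJ)/def2-SVP in the gas phase that comes to 47.3 kcal/mol.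

B: And if the count starts from the minimum at the reactant end of the path?

A: That count yields a barrier in electronic energy above the minimum at the reactant end of the path at ωB97M-V/def2-TZVP//B3LYP-D3(BJ)/def2-SVP in the gas phase that comes to 47.3 kcal/mol.

B: Now keep the geometries and vary the level. What comes out?

A: Keeping the structures of the saddle point and of the minima on both sides as B3LYP-D3(BJ)/def2-SVP gave them, the barrier in electronic energy above the reactant at its lowest located minimum in the gas phase is 49.6 kcal/mol at B3LYP-D3(BJ)/def2-SVP, 47.5 kcal/mol at B3LYP-D3(BJ)/6-31G(d), 58.1 kcal/mol at PBE0-D3(BJ)/def2-SVP, 53.7 kcal/mol at PBE0-D3(BJ)/def2-TZVP and 47.3 kcal/mol at ωB97M-V/def2-TZVP.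

B: Take them one at a time against the level of the geometries. What does the other basis set of the same functional do?

A: Set against B3LYP-D3(BJ)/def2-SVP, B3LYP-D3(BJ)/6-31G(d)//B3LYP-D3(BJ)/def2-SVP lowers the barrier, counted from the reactant at its lowest located minimum, by 2.1 kcal/mol, both in electronic energy in the gas phase.

B: And the second functional, on the basis set of the geometries?

A: Set against B3LYP-D3(BJ)/def2-SVP, PBE0-D3(BJ)/def2-SVP//B3LYP-D3(BJ)/def2-SVP raises the barrier, counted from the reactant at its lowest located minimum, by 8.5 kcal/mol, both in electronic energy in the gas phase.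

B: And that functional on its other basis set?

A: Set against B3LYP-D3(BJ)/def2-SVP, PBE0-D3(BJ)/def2-TZVP//B3LYP-D3(BJ)/def2-SVP raises the barrier, counted from the reactant at its lowest located minimum, by 4.1 kcal/mol, both in electronic energy in the gas phase.

B: Where does the step lead, once the carbon monoxide has gone?

A: The step has a 41.9 kcal/mol reaction energy in electronic energy between the minima at the two ends of the path at B3LYP-D3(BJ)/def2-SVP in the gas phase. The path shows a 33.6 kcal/mol reaction energy in electronic energy between the minima at the two ends of the path at ωB97M-V/def2-TZVP//B3LYP-D3(BJ)/def2-SVP in the gas phase.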